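At the reactant end of the path, before any bond has started to change, there are two separate molecules and no ring. The step is drawn as `CC(=O)[C:1]#[N+:6][O-:8].C/[N:7]=[CH:3]/CC(F)(F)F>>CC(=O)[C:1]1=[N:6][O:8][C@@H:3](CC(F)(F)F)[N:7]1C`. As drawn, from left to right, this step is a 1,3-dipolar cycloaddition of a nitrile oxide to an imine.

The nitrile oxide `CC(=O)[C:1]#[N+:6][O-:8]` brings three reacting atoms in a chain: C1, N6 and O8. C1 is joined to N6 by a triple bond, and N6 is joined to O8 by a single bond. As drawn, N6 carries a formal positive charge and O8 a formal negative one. C1 has one other substituent, an acetyl group, and the carbonyl carbon of that group is bonded directly to C1. The imine `C/[N:7]=[CH:3]/CC(F)(F)F` brings the other two reacting atoms, N7 and C3, joined by a double bond. N7 bears a methyl group. C3 bears one hydrogen and a methylene group, and that methylene group carries a trifluoromethyl group, which places the fluorine atoms on the carbon next but one to C3.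

Two bonds form, and each joins one molecule to the other. C1-N7 is a new bond between the carbon of the nitrile oxide and the nitrogen of the imine. O8-C3 is a new bond between the oxygen of the nitrile oxide and the carbon of the imine. No bond breaks as drawn. N7-C3 drops to a single bond. C1-N6, a triple bond in the reactant, is a double bond in the product. N6-O8 is drawn as a single bond on both sides of the arrow, and the formal charges on N6 and O8 are absent from the product.

The product `CC(=O)[C:1]1=[N:6][O:8][C@@H:3](CC(F)(F)F)[N:7]1C` is a neutral five-membered ring, running C1, N6, O8, C3, N7 and back to C1. C1 has two neighbours in the reactant, N6 and the acetyl carbon, and three in the product, where N7 joins them. N7 now has three carbon neighbours: C1, C3 and its methyl group. C3 has four different neighbours, namely hydrogen, O8, N7 and the methylene group, and it is drawn as a stereocentre with one defined configuration.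

A bond's progress is the share made of its change in Wiberg bond order from end to end of the path; the energies, electronic, in the gas phase, at B3LYP-D3(BJ)/def2-SVP, count from the complex of the two partners. The barrier comes to 14.2 kcal/mol, the reaction energy to -26.8 kcal/mol. The saddle point in numbers: C1-N7 2.01 Å (bond order 0.34) and O8-C3 2.54 Å (bond order 0.13). On the mean the two forming bonds have come 23% of their way at the saddle point; the 35 steps of its class computed alike show a median of 24%, eight of ten between 20% and 27%: this step lies inside that span. Halved at the median of their reaction energies, -33.2 kcal/mol, these steps show a median of 23% at the saddle points of the more downhill half and of 25% in the other half: in this class the bonds have come less far at the saddle points of the more downhill steps; this step is of the less downhill half. Beside two other classes computed alike, from the most downhill on, each with its median reaction energy and the median of how far the bonds have come at its saddle points: a 1,3-dipolar cycloaddition of a nitrile ylide to an alkene, 168 steps: -61.8 kcal/mol, 23%; this step's class, 35 steps: -33.2 kcal/mol, 24%; a loss of carbon dioxide from a 1,3,4-oxadiazol-2(3H)-one to a nitrile imine, 89 steps: +38.3 kcal/mol, 70%. A next step of this step's class has 4 points to allow for around the class's median: eight of ten or more of its steps keep within that; less far the more downhill that next step is. This step's reaction energy is better taken from ωB97M-V/def2-TZVP, which on the same geometries gives -34.9 kcal/mol. At ωB97M-V/def2-TZVP the median reaction energy for this step's class would be about -41 kcal/mol in place of -33.2 kcal/mol. At ωB97M-V/def2-TZVP the median reaction energy for the 1,3-dipolar cycloaddition of a nitrile ylide to an alkene would be about -70 kcal/mol in place of -61.8 kcal/mol.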